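Student: What changes between the two sides of this step, atom by atom?

Tutor: Read the groups around the reacting atoms in the drawing: `C/[N:8]=[C:6](\C)[O:4][C:2](=O)c1cccc([N+](=O)[O-])c1>>C[N:8]([C:6](C)=[O:4])[C:2](=O)c1cccc([N+](=O)[O-])c1`.

As drawn, from left to right, this step is a Mumm rearrangement.

On the left stands an isoimide, and its reacting atoms form a chain in the order N8, C6, O4, C2. N8 carries a methyl group and has a double bond to C6. C6 carries a second methyl group and a single bond to O4. O4 links C6 to C2 through two single bonds. C2 is a carbonyl carbon: it has a doubly bonded oxygen of its own, and its third partner is a benzene ring. That ring bears a nitro group in the meta position relative to C2. Along the chain, N8 and C2 are three bonds apart.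

On the right stands an imide, with N8 at its centre. N8 has three single bonds here, to its methyl group, to C6 and to C2. C6 and its methyl group, with O4 as the carbonyl oxygen, make up an acetyl group on N8. C2 and its ring make up a nitrobenzoyl group on the same nitrogen.

The new bond on the product side is N8-C2. The bond that is gone is O4-C2: C2 passes from O4 to N8. At C6, the C6-O4 bond rises to a double bond, and the C6-N8 bond drops to a single bond.

By reaction energy is meant the difference between the reactant and the product, each at its lowest located minimum; electronic energies in the gas phase are used throughout; the two levels differ in how the energy is computed, not in the structures: the geometries are those of B3LYP-D3(BJ)/def2-SVP.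

From B3LYP-D3(BJ)/def2-SVP to B3LYP-D3(BJ)/def2-TZVP this step's reaction energy goes from -14.7 kcal/mol to -13.4 kcal/mol; that is a shift of +1.3 kcal/mol.

For this class (147 counted steps), the shift has a median of +2.1 kcal/mol, eight of ten from +1.2 kcal/mol to +2.8 kcal/mol; this step is among those counted and lies inside that span.

On a further step of the class, add 2.1 kcal/mol to the value at B3LYP-D3(BJ)/def2-SVP, and the result estimates that step's reaction energy at B3LYP-D3(BJ)/def2-TZVP, give or take 0.9 kcal/mol, that span's farthest reach from its median; the margin tells how well the one level can stand in for the other in this class, not how accurate either is.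

For this step the rule yields -14.7 kcal/mol plus 2.1 kcal/mol, that is -12.6 kcal/mol, against -13.4 kcal/mol at B3LYP-D3(BJ)/def2-TZVP; the difference, 0.8 kcal/mol, is inside the margin.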